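Two groups mark the reacting atoms of the reactant `Fc1cccc(/[CH:4]=[CH:1]/[CH2:9][B:5](F)F)c1`: a difluoroboryl group on the methylene carbon C9, and a meta-fluorophenyl ring on the alkene carbon C4. The product is `Fc1cccc([C@@H:4]([B:5](F)F)[CH:1]=[CH2:9])c1`. As drawn, from left to right, this step is a 1,3-borotropic shift of an allylboron compound. In the reactant, C4 and C1 are the two carbons of a trans-disubstituted double bond, each with one hydrogen, and C1 links that double bond to C9, which carries two hydrogens. Boron B5 has C9 and two fluorines as its three partners. In the product, C4 is a saturated carbon with four different partners: a hydrogen, the aryl ring, B5 and C1. It is a stereocentre, drawn as one enantiomer. C1 and C9 form a vinyl group on C4, with C9 as its methylene end. The new bond is B5-C4. The bond that is gone is B5-C9. Boron passes from C9 to C4, from one end of the three-carbon chain to the other. C9-C1 rises to a double bond, and C1-C4 drops to a single bond. One set of geometries, optimised at B3LYP-D3(BJ)/def2-SVP, serves both levels; the energies are electronic, in the gas phase; each reaction energy is taken between the reactant and the product, each at its lowest located minimum. This step's reaction energy is 8.2 kcal/mol at B3LYP/def2-SVP and 6.6 kcal/mol at B3LYP-D3(BJ)/def2-SVP: a shift of -1.6 kcal/mol. Within the class, over 211 counted steps, the median shift is -1.9 kcal/mol, with eight of ten between -2.9 kcal/mol and -0.8 kcal/mol; among those counted, this step lies inside that span. With a further step of this class in hand, take 1.9 kcal/mol off the value at B3LYP/def2-SVP, and the result estimates that step's reaction energy at B3LYP-D3(BJ)/def2-SVP, allowing 1.1 kcal/mol, that span's farthest reach from its median; it is the shift's spread that the margin measures: how near either level comes to the true value is another matter. This step by the rule: 8.2 kcal/mol less 1.9 kcal/mol comes to 6.3 kcal/mol, against 6.6 kcal/mol at B3LYP-D3(BJ)/def2-SVP; the difference, 0.3 kcal/mol, is inside the margin.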